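Notes to self on a hydrogen shift, starting from the drawing. The reactant is `C=C/[N:4]=[N:2]/[CH:7](N)N`. C7 is a saturated carbon that carries two amino groups, the hydrogen H7, and the azo nitrogen N2. N2 is double-bonded to N4, and N4 bears a vinyl group. The product is `[CH2-]/C=[N:4]\[NH:2][C:7](N)=[NH2+]`. There the former H7 sits on N2, C7 is drawn as part of an amidinium unit with a formal positive charge on one of its nitrogens, and the terminal carbon of the former vinyl group is drawn with a formal negative charge.

Reading off the bonds: C7-H7 breaks and N2-H7 forms. H7 moves between two atoms that are directly bonded to each other, so C7, N2 and H7 make up a three-membered ring at the transition state. N4 lies outside that ring. The N2-N4 bond drops to a single bond in the drawing, as does the vinyl double bond, while the bond from N4 to the vinyl carbon and the bond from C7 to one of its amino nitrogens rise to double bonds.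

Questions to carry along the path. Where do the atoms stand near the reactant end of the bond-changing stretch, and what is the energy there? Where does the transition state lie? At which point is each of the two bonds to H7 halfway through its change? How high is the barrier? What is left of C7-H7 at the product end?

Conventions, so I do not mix things up later: unless something else is named, an energy here is an electronic energy at B3LYP-D3(BJ)/def2-SVP in the gas phase, and a barrier is counted from the minimum at the reactant end of the path. Also, the bond orders are of Wiberg's kind, in the IAO basis and the charges are IAO charges.

Start near the reactant end and look at H7 between its two partners: at 27% of the stretch of the path in which the bonds change the electronic energy at B3LYP-D3(BJ)/def2-SVP in the gas phase is 22.2 kcal/mol above the minimum at the reactant end of the path, with N2-H7 at 1.61 Å (bond order 0.10), C7-H7 at 1.23 Å (0.69).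

Next thing to locate is the top. In the calculation, the transition state lies at 61% of the stretch of the path in which the bonds change. As a classification, judged by how far the bond changes have come, the transition state is central. On the shape of the profile, the path runs in one stage.

Now the two bonds to H7, each taken on its own. For the breaking bond, C7-H7 is half changed at 51% of the stretch of the path in which the bonds change. For the forming bond, N2-H7 is half changed at 62% of that stretch.

How high is the top? The path's own level yields a barrier in electronic energy above the minimum at the reactant end of the path at B3LYP-D3(BJ)/def2-SVP in the gas phase that comes to 36.8 kcal/mol. A single-point energy on the same geometries returns a barrier in electronic energy above the minimum at the reactant end of the path at ωB97M-V/def2-TZVP//B3LYP-D3(BJ)/def2-SVP in the gas phase that comes to 42.8 kcal/mol.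

Last stop is the product end of the stretch, where the thing to check is again the position of H7 between N2 and C7: at 99% of the stretch of the path in which the bonds change the electronic energy at B3LYP-D3(BJ)/def2-SVP in the gas phase is 19.1 kcal/mol above the minimum at the reactant end of the path, with N2-H7 at 1.07 Å (bond order 0.80), C7-H7 at 1.75 Å (0.05).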